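The bonds to be made in `C1COC([c:2]2[n:6][n:9][cH:10][n:3][n:7]2)O1.C[C:8]#[CH:11]>>C[C:8]1=[CH:11][C@:2]2(C3OCCO3)[N:6]=[N:9][C@H:10]1[N:3]=[N:7]2` are C10-C8 and C2-C11, and no bond has to break outright. The step drawn here, read from left to right, is a Diels-Alder reaction of an azine with an alkyne.

What are the two partners? The azine is a six-membered ring of two carbons and four nitrogens, running C2, N6, N9, C10, N3, N7. C2 carries a dioxolane ring, attached through the carbon between its two oxygens, and C10 carries a hydrogen. The alkyne is propyne: C8 bears the methyl group and C11 bears a hydrogen.

Which end of the alkyne meets which ring carbon? C8, with its methyl group, bonds to C10, and C11, with its hydrogen, bonds to C2.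

What becomes of the other bonds? C10-N3, C10-N9, N7-C2 and N6-C2 drop to single bonds. N3-N7 and N9-N6 rise to double bonds. C8-C11, a triple bond in propyne, is a double bond in the product.

What is new in the product? It is a bicyclic cage with C2 and C10 as its bridgeheads, and each bridgehead now bears an alkene carbon.

In this class two molecules meet at the saddle point; level, geometries and harmonic frequencies: B3LYP-D3(BJ)/def2-SVP, gas phase; both barriers count from the separated molecules. At absolute zero the vibrations still hold energy, the zero-point energy; its change up to the saddle point corrects the electronic barrier.

This step's barrier: 10.9 kcal/mol in electronic energy, 12.2 kcal/mol with zero-point energy; the correction is +1.3 kcal/mol. Over 182 counted steps of the class: a median correction of +1.1 kcal/mol, +0.8 kcal/mol to +1.5 kcal/mol for four in five; this step's correction lies inside that range.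

The class's lesson for a further step: electronic barrier plus 1.1 kcal/mol for the barrier with zero-point energy; a margin of 0.4 kcal/mol covered at least four in five counted steps. For this step the sum is 12.0 kcal/mol, the computed barrier 12.2 kcal/mol: a gap of 0.2 kcal/mol, inside the margin.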